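`C[C:6](C(F)F)=[CH2:3].Clc1ccc([C:1](=[O:4])[O:7][OH:2])cc1>>C[C@@:6]1(C(F)F)[CH2:3][O:2]1.Clc1ccc([C:1]([OH:4])=[O:7])cc1`

`C[C:6](C(F)F)=[CH2:3].N#Cc1cccc([C:1](=[O:4])[O:7][OH:2])c1>>C[C@@:6]1(C(F)F)[CH2:3][O:2]1.N#Cc1cccc([C:1]([OH:4])=[O:7])c1`

The two reactions drawn here belong to one class: read from left to right, each is an epoxidation of an alkene by a peracid (the Prilezhaev reaction).

Same in the 4-chlorophenyl member and the 3-cyanophenyl member: the alkene, and the peroxy acid unit that reacts with it. The alkene has a methylene end, C3, doubly bonded to C6, and C6 carries a methyl group and a difluoromethyl group. The oxidant in each member is an aromatic peracid: the carbonyl carbon C1 holds the carbonyl oxygen O4 and the peroxy oxygen O7, O7 is bonded to O2, and O2 carries H2.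

The bond changes are identical in the two members. O2 goes over to the alkene, where C3-O2 and C6-O2 form. O2-O7 breaks and O2-H2 breaks. H2 ends up on O4, so H2-O4 forms. C3-C6 drops to a single bond, O7-C1 rises to a double bond, and C1-O4 drops to a single bond.

The one thing changed is the aryl group on C1. C1 forms and breaks no bond as drawn, and it is directly bonded to O7 and O4. In the 4-chlorophenyl member that group is a benzene ring with chlorine para to C1; in the 3-cyanophenyl member it is a benzene ring with a cyano group meta to C1. Each substituent stands out on the ring, away from the reacting atoms.

Each member gives the same epoxide, a three-membered ring of C3, C6 and O2, with the methyl and difluoromethyl groups on C6. The other product is a carboxylic acid: C1 now has O7 as its carbonyl oxygen and O4 bearing the former H2, with the aryl group untouched.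

All barriers here are electronic energies in the gas phase; the two barriers have one kind of zero: the separated molecules; which barrier is the lower is said only for gaps over 1.0 kcal/mol; both levels are asked on one set of geometries, optimised at B3LYP-D3(BJ)/def2-SVP.

At M06-2X/def2-TZVP, the 4-chlorophenyl member has a barrier of 28.4 kcal/mol and the 3-cyanophenyl member one of 27.3 kcal/mol; between the two lies a gap of 1.1 kcal/mol, the 3-cyanophenyl member being the lower.

The 4-chlorophenyl member's barrier stands at 24.1 kcal/mol and the 3-cyanophenyl member's at 23.0 kcal/mol at ωB97M-V/def2-TZVP: the 3-cyanophenyl member has the lower one, by 1.1 kcal/mol.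

The change from M06-2X/def2-TZVP to ωB97M-V/def2-TZVP moves the 4-chlorophenyl member's barrier by -4.3 kcal/mol and the 3-cyanophenyl member's by -4.3 kcal/mol; the gap, the 3-cyanophenyl member's barrier less the 4-chlorophenyl member's, stays at -1.1 kcal/mol: no move, to the tenth.

Taking the counted pairs of the class together, 570 pairs of 412 reactions, barriers move by 4.1 kcal/mol in the median, gaps by 0.2 kcal/mol, each taken without its sign; in eight of ten pairs the gap moves by 0.5 kcal/mol at most; where the gap is called at M06-2X/def2-TZVP, in 443 pairs, the order holds at ωB97M-V/def2-TZVP in 422, turns in none and is too close to call in 21; this pair is one of those counted.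

Should a further pair of this class come up, take the gap at M06-2X/def2-TZVP as the estimate of the gap at ωB97M-V/def2-TZVP, usually to within 0.5 kcal/mol; a barrier by itself moves by 4.1 kcal/mol in the median, at least twice as far as a gap (0.2 kcal/mol); these numbers are on the change of level alone, not on how true either level is.

For this pair the gap's move is 0.0 kcal/mol: within the 0.5 kcal/mol of eight in ten; the 3-cyanophenyl member has the lower barrier at M06-2X/def2-TZVP and at ωB97M-V/def2-TZVP alike: the order holds.

How often such an estimate holds was counted on some computed cases of the class; for further cases it may hold less often.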